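`C/C=C(Cl)/[CH:7]=[CH:6]\[CH:9]=[CH:8]/[CH3:2]`

The molecule is an open chain that carries a chlorine atom on one of its inner carbons. C2 is a methyl carbon and holds H2; it is bonded to C8, which carries one hydrogen. C7, the other reacting carbon, carries one hydrogen and is bonded to C6 and to the carbon that bears the chlorine. That chlorine-bearing carbon is double-bonded in turn to a carbon with a methyl group. The five carbons C2, C8, C9, C6 and C7 make up the reacting stretch of the chain, with double bonds drawn at C8-C9 and C6-C7. The reaction as drawn is `C/C=C(Cl)/[CH:7]=[CH:6]\[CH:9]=[CH:8]/[CH3:2]>>C/C=C(\Cl)[CH2:7]/[CH:6]=[CH:9]\[CH:8]=[CH2:2]`.

The step drawn here, read from left to right, is a [1,5]-sigmatropic hydrogen shift.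

Bonds are the subject from here on, and bond orders are Wiberg bond orders in the IAO basis. On the drawing, H2-C2 breaks and H2-C7 forms. C8-C9 drops to a single bond and C6-C7 drops to a single bond. C2-C8 rises to a double bond and C9-C6 rises to a double bond. C2 thus becomes a methylene end, and C7 becomes a methylene carbon holding the former H2. The chlorine atom stays on its carbon on both sides of the arrow, and so does the methyl group at the other end of the chain.

Following the path calls for energies. The level is B3LYP-D3(BJ)/def2-SVP in the gas phase and the energies are given in electronic energy, unless something else is named; a barrier is counted from the minimum at the reactant end of the path. The atoms to watch are H2, C2 and C7: 28% into the stretch of the path in which the bonds change, the electronic energy at B3LYP-D3(BJ)/def2-SVP in the gas phase stands at 24.9 kcal/mol above the minimum at the reactant end of the path; H2-C7 is 1.82 Å long (bond order 0.11), H2-C2 is 1.14 Å long (0.82).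

Where does the transition state lie on this stretch? The transition state comes at 52% of the stretch of the path in which the bonds change. Judged by how far the bond changes have come at the transition state, 49% on average (under 40% early, over 60% late), the transition state is central; the per cent of the stretch says where it lies on the way, which is another measure.

How high does the path stand at that transition state? The calculation puts the climb at a barrier of 34.7 kcal/mol in electronic energy above the minimum at the reactant end of the path at B3LYP-D3(BJ)/def2-SVP in the gas phase. Beside that figure stands a barrier of 37.9 kcal/mol in electronic energy above the minimum at the reactant end of the path at ωB97M-V/def2-TZVP//B3LYP-D3(BJ)/def2-SVP in the gas phase.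

Do H2-C2 and H2-C7 change one after the other, or together? Along the path H2-C2 and H2-C7 change together. H2-C2 is half changed at 51% of the stretch of the path in which the bonds change, and H2-C7 is half changed at 53% of that stretch. H2-C2 and H2-C7 are about equally far along at the transition state. Seen whole, the path runs in one stage.

Next, the bond to look at is H2-C7: 96% into the stretch of the path in which the bonds change, the electronic energy at B3LYP-D3(BJ)/def2-SVP in the gas phase stands at 16.0 kcal/mol above the minimum at the reactant end of the path; H2-C7 is 1.11 Å long (bond order 0.86), H2-C2 is 2.01 Å long (0.06).

The point at 96% of that stretch is not the path's end: its energy stands 12.5 kcal/mol above the minimum at the product end of the path. The step comes out with a 3.5 kcal/mol reaction energy in electronic energy between the minima at the two ends of the path at B3LYP-D3(BJ)/def2-SVP in the gas phase.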